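Question: for the shift of the methoxy group in `[H]/N=[C:2](\[O:8]C)[C:5](N)=[C:4](C)C`, how high is the barrier at the level of the geometry, and what do the other levels give on the same geometries?

Two bonds carry the step. C4-O8 forms and C2-O8 breaks. In the labelled reactant `[H]/N=[C:2](\[O:8]C)[C:5](N)=[C:4](C)C` the methoxy oxygen O8 sits on C2, the carbon that is doubly bonded to the imine nitrogen. C2 is joined to C5, which bears the amino group, and C5 is doubly bonded to C4, the carbon with two methyl groups. In the product `C[O:8][C:4](C)(C)[C:5](N)=[C:2]=N` O8 is attached to C4, which now has four single bonds. Along the carbon chain, C5-C4 drops to a single bond and C2-C5 rises to a double bond. C2 then holds two double bonds, one to C5 and one to nitrogen. The whole change reads `[H]/N=[C:2](\[O:8]C)[C:5](N)=[C:4](C)C>>C[O:8][C:4](C)(C)[C:5](N)=[C:2]=N`.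

O8 has to pass from C2 to C4 across C5, and so the reacting atoms O8, C2, C5 and C4 form a ring of four atoms at the saddle point.

The saddle point and the minima on both sides were optimised at B3LYP-D3(BJ)/def2-SVP, and every other level is a single point on those geometries. What is open is this: how high is the barrier, what is the reaction energy, and how far does each number differ between these levels?

A convention comes before any energy: energies are given in electronic energy at B3LYP-D3(BJ)/def2-SVP in the gas phase, unless something else is named, and a barrier is counted from the minimum at the reactant end of the path.

For the passage of O8 through the four-membered ring, on the geometries optimised at B3LYP-D3(BJ)/def2-SVP, the saddle point's and those of the minima on both sides, the barrier in electronic energy above the minimum at the reactant end of the path in the gas phase comes to 69.9 kcal/mol at B3LYP-D3(BJ)/def2-SVP, 70.1 kcal/mol at B3LYP/def2-SVP, 74.7 kcal/mol at M06-2X/def2-TZVP and 71.1 kcal/mol at ωB97M-V/def2-TZVP.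

Now the reaction energies, in the same order of levels. The geometry's own level yields a reaction energy of 26.5 kcal/mol in electronic energy between the minima at the two ends of the path at B3LYP-D3(BJ)/def2-SVP in the gas phase. With the dispersion term left out, the calculation finds a reaction energy of 26.6 kcal/mol in electronic energy between the minima at the two ends of the path at B3LYP/def2-SVP//B3LYP-D3(BJ)/def2-SVP in the gas phase. Next comes a reaction energy of 23.2 kcal/mol in electronic energy between the minima at the two ends of the path at M06-2X/def2-TZVP//B3LYP-D3(BJ)/def2-SVP in the gas phase. The fourth value is a reaction energy of 23.5 kcal/mol in electronic energy between the minima at the two ends of the path at ωB97M-V/def2-TZVP//B3LYP-D3(BJ)/def2-SVP in the gas phase.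

There remain the shifts of the barrier against the geometry's own level. As for dispersion, at B3LYP-D3(BJ)/def2-SVP, in electronic energy, the D3(BJ) dispersion term moves the barrier, counted from the minimum at the reactant end of the path, by 0.2 kcal/mol, which counts as about the same. Set against B3LYP-D3(BJ)/def2-SVP, M06-2X/def2-TZVP//B3LYP-D3(BJ)/def2-SVP raises the barrier, counted from the minimum at the reactant end of the path, by 4.9 kcal/mol, both in electronic energy in the gas phase. Set against B3LYP-D3(BJ)/def2-SVP, ωB97M-V/def2-TZVP//B3LYP-D3(BJ)/def2-SVP raises the barrier, counted from the minimum at the reactant end of the path, by 1.2 kcal/mol, both in electronic energy in the gas phase.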